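`O=[C:6]=[CH:3]F.C1COC([CH:5]=[O:9])O1>>O=[C:6]1[C@@H:3](F)[C@H:5](C2OCCO2)[O:9]1`

`C[CH:3]=[C:6]=O.C1COC([CH:5]=[O:9])O1>>C[C@H:3]1[C:6](=O)[O:9][C@@H:5]1C1OCCO1`

Each of the two reactions drawn here, read from left to right, is a [2+2] cycloaddition of a ketene with a carbonyl compound to a beta-lactone.

The single change between the two structures is the group on C3: the fluoro member carries a fluorine atom there, the methyl member a methyl group. C3 is the end carbon of the ketene and is joined to C6 by a double bond, and a further double bond joins C6 to the terminal oxygen. The other partner is the same in both reactions: an aldehyde with C5 as its carbonyl carbon and O9 as its carbonyl oxygen. C5 is attached to a dioxolane ring. That ring has five atoms, two of them oxygen, and none of its bonds changes. In both reactions C3-C5 forms and C6-O9 forms. C3-C6 drops to a single bond, and C5-O9 drops to a single bond. The varied group stands directly on an atom that takes up a new bond, and it stays there in the product. Each product is a beta-lactone, with a ring of four atoms. In that ring, C6 is the carbonyl carbon, O9 is the ring oxygen, C3 bears the varied group and C5 bears the dioxolane ring.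

Both kinds of energy rest on the geometries computed at B3LYP-D3(BJ)/def2-SVP, and the harmonic frequencies are computed there too; the barriers are told at B3LYP-D3(BJ)/def2-SVP, in the gas phase, all of them; the zero of both barriers is the separated molecules; which barrier is the lower is said only for gaps over 1.0 kcal/mol; a zero-point-corrected energy holds the electronic energy and the zero-point energy of the harmonic vibrations.

For the fluoro member the barrier in electronic energy is 5.8 kcal/mol, for the methyl member it is 14.8 kcal/mol: the fluoro member has the lower one, by 9.0 kcal/mol.

The fluoro member comes to a barrier of 7.5 kcal/mol in the zero-point-corrected energy, the methyl member to one of 16.6 kcal/mol, a gap of 9.1 kcal/mol with the fluoro member as the lower.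

The change from electronic energy to the zero-point-corrected energy moves the fluoro member's barrier by +1.7 kcal/mol and the methyl member's by +1.8 kcal/mol; the methyl member's barrier less the fluoro member's makes a gap of +9.0 kcal/mol before the change and of +9.1 kcal/mol after, a move of 0.1 kcal/mol.

With 461 pairs of 357 reactions of this class counted, the same change of the kind of energy moves a barrier by 1.6 kcal/mol in the median and a pair's gap by 0.1 kcal/mol, sizes without sign; eight of ten gaps move by 0.3 kcal/mol or less; among the 338 pairs with a called gap in electronic energy the order is the same in the zero-point-corrected energy for 333, the other way round for none and too close to call for 5; this pair is among those counted.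

As for a further pair of this class, the gap in electronic energy carries over to the zero-point-corrected energy as it is, within 0.3 kcal/mol in eight cases of ten; against a gap's 0.1 kcal/mol, a barrier's own median move is 1.6 kcal/mol: twice as much or more; the 0.3 kcal/mol comes from the spread of the gaps' moves and holds nothing of the error of the harmonic treatment.

With 0.1 kcal/mol, the move of this pair's gap lies within the 0.3 kcal/mol that eight of ten keep; the order of the two holds, with the fluoro member the lower in electronic energy as in the zero-point-corrected energy.

How often such an estimate holds was counted on some computed cases of the class; for further cases it may hold less often.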